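Let us put the step on the board: `C[C:3]#[N+:5][S-:1].C[C:4](C)=[CH:2]c1ncco1>>C[C:3]1=[N:5][S:1][C:4](C)(C)[C@@H:2]1c1ncco1`. On the left, C3 carries a methyl group and is joined by a triple bond to N5, which bears the formal positive charge, while S1 at the end of the chain bears the formal negative charge. On the alkene, C4 carries two methyl groups, and C2 carries one hydrogen and a five-membered ring with one nitrogen and one oxygen in it. Reading across to the right, we see C3-C2 form and S1-C4 form in the same step. C2-C4 drops to a single bond, and C3-N5 is drawn as a double bond in the product. The product as drawn holds a five-membered ring, with both methyl groups still on C4 and the other ring still on C2.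

As drawn, from left to right, this step is a 1,3-dipolar cycloaddition of a nitrile sulfide to an alkene.

We have one set of structures to work with: the saddle point and the minima on both sides are optimised at B3LYP-D3(BJ)/def2-SVP, and every other level we look at is a single point on those structures. So two questions stand open. How high is the barrier at each level? And how far does the number differ from level to level?

What follows is electronic energy at B3LYP-D3(BJ)/def2-SVP in the gas phase wherever nothing else is named, with each barrier counted from the separated molecules. We begin with the level of the optimisation, where the calculation gives a barrier in electronic energy above the separated molecules at B3LYP-D3(BJ)/def2-SVP in the gas phase that comes to 6.2 kcal/mol. Next we exchange the basis set and keep the rest of the method, and this single point brings a barrier in electronic energy above the separated molecules at B3LYP-D3(BJ)/6-31G(d)//B3LYP-D3(BJ)/def2-SVP in the gas phase that comes to 7.1 kcal/mol. The third level differs in both functional and basis set, and there we find a barrier in electronic energy above the separated molecules at ωB97X-D/6-311+G(d,p)//B3LYP-D3(BJ)/def2-SVP in the gas phase that comes to 11.9 kcal/mol.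

Now the other end of the step, with the product set against the separated reactants. We start again from the level of the optimisation, with a -37.5 kcal/mol reaction energy in electronic energy between the separate, relaxed molecules of the two sides at B3LYP-D3(BJ)/def2-SVP in the gas phase. The exchanged basis set brings a -37.6 kcal/mol reaction energy in electronic energy between the separate, relaxed molecules of the two sides at B3LYP-D3(BJ)/6-31G(d)//B3LYP-D3(BJ)/def2-SVP in the gas phase. The third level closes the series with a -42.7 kcal/mol reaction energy in electronic energy between the separate, relaxed molecules of the two sides at ωB97X-D/6-311+G(d,p)//B3LYP-D3(BJ)/def2-SVP in the gas phase.

How far does each single point stand from the barrier of the optimisation level? We take them in the same order. Going from B3LYP-D3(BJ)/def2-SVP to B3LYP-D3(BJ)/6-31G(d)//B3LYP-D3(BJ)/def2-SVP, in electronic energy in the gas phase, moves the barrier, counted from the separated molecules, by 0.9 kcal/mol, which counts as about the same. Going from B3LYP-D3(BJ)/def2-SVP to ωB97X-D/6-311+G(d,p)//B3LYP-D3(BJ)/def2-SVP, in electronic energy in the gas phase, raises the barrier, counted from the separated molecules, by 5.7 kcal/mol.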